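`N[C@@H:2]([CH:4]=O)[C@@H:7](O)[CH:6]=O`

Notes to self on the fragmentation step. The ring in which the bonds change has four atoms at the saddle point: C2, C4, C6 and C7. Here is the whole step with labels: `N[C@@H:2]([CH:4]=O)[C@@H:7](O)[CH:6]=O>>N/[CH:2]=[CH:7]/O.O=[CH:6][CH:4]=O`.

Reading the reactant `N[C@@H:2]([CH:4]=O)[C@@H:7](O)[CH:6]=O` off the drawing: C2 carries the amino group and the aldehyde carbon C4. Its neighbour C7 carries the hydroxyl group and the other aldehyde carbon C6. The chain runs C4, C2, C7, C6, so the two aldehyde carbons sit at its two ends and are joined to each other nowhere in the reactant.

What has to happen to reach `N/[CH:2]=[CH:7]/O` and `O=[CH:6][CH:4]=O`? C2-C4 breaks. C7-C6 breaks. C6-C4 forms, and this links the two aldehyde carbons into the dialdehyde product. C7-C2 rises to a double bond, and this leaves the amino group and the hydroxyl group on the two ends of an alkene. Two bonds lost, one new bond, one single bond turned double, all in the same step.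

Questions to keep open while reading on. How high is the saddle point above the reactant minimum? How much does that height move when the level is changed? What does the dispersion term do to it?

Convention before any energy: the level is B3LYP-D3(BJ)/def2-SVP in the gas phase and the energies are given in electronic energy, unless something else is named; a barrier is counted from the minimum at the reactant end of the path. All structures come from that optimisation, and the other levels are single points on them.

Barriers now, one level after another. For the climb from the reactant minimum, keeping the structures of the saddle point and of the minima on both sides as B3LYP-D3(BJ)/def2-SVP gave them, the barrier in electronic energy above the minimum at the reactant end of the path in the gas phase is 66.7 kcal/mol at B3LYP-D3(BJ)/def2-SVP, 67.1 kcal/mol at B3LYP/def2-SVP and 70.4 kcal/mol at M06-2X/def2-TZVP.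

Reaction energies get their own paragraph. At the geometry's own level the calculation gives a 19.7 kcal/mol reaction energy in electronic energy between the minima at the two ends of the path at B3LYP-D3(BJ)/def2-SVP in the gas phase. Next comes a 20.1 kcal/mol reaction energy in electronic energy between the minima at the two ends of the path at B3LYP/def2-SVP//B3LYP-D3(BJ)/def2-SVP in the gas phase. The third level yields a 25.3 kcal/mol reaction energy in electronic energy between the minima at the two ends of the path at M06-2X/def2-TZVP//B3LYP-D3(BJ)/def2-SVP in the gas phase.

Then the shifts of the barrier against the geometry's own level, in the same order. As for dispersion, at B3LYP-D3(BJ)/def2-SVP, in electronic energy, the D3(BJ) dispersion term moves the barrier, counted from the minimum at the reactant end of the path, by 0.4 kcal/mol, which counts as about the same. For the remaining level, in electronic energy in the gas phase, the change from B3LYP-D3(BJ)/def2-SVP to M06-2X/def2-TZVP//B3LYP-D3(BJ)/def2-SVP raises the barrier, counted from the minimum at the reactant end of the path, by 3.7 kcal/mol.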